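`C=[C:3]=[N:9][CH:8]=[C:7]=N`

Student: When this open chain closes up, which bonds change, how far is its barrier corrected, and what margin do I keep on a further step of the same kind?

Tutor: Start with the groups on the reacting atoms: a methylene end sits on C3 and a nitrogen bearing one hydrogen sits on C7, in the step `C=[C:3]=[N:9][CH:8]=[C:7]=N>>[H]/N=[C:7]1/[C:3](=C)[N:9]=[CH:8]1`. The bonds that change in this step: a carbon-carbon bond forms, a carbon-nitrogen single bond becomes a double bond, a carbon-carbon double bond becomes a single bond and a carbon-nitrogen double bond becomes a single bond; the members of its class, steps that start from one molecule, drawn from a public data set and recomputed here, share this pattern. The class takes in which changing bonds share an atom and leaves out all else in a structure; in size the members go up to 10 non-hydrogen atoms.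

The reactant is one neutral open chain of six heavy atoms, with no formal charge on any of them. They run from the methylene carbon through C3, N9, C8 and C7 to the end nitrogen. C3 carries two double bonds, one to the methylene carbon and one to N9. C7 also carries two double bonds, one to C8 and one to the end nitrogen. N9 has no hydrogen and is joined to C8 by a single bond, and C8 bears one hydrogen.

In this step C7-C3 forms, linking the two carbons that carry two double bonds each. C8-N9 rises to a double bond, C8-C7 drops to a single bond, and N9-C3 drops to a single bond. The new bond closes a ring of four atoms in the product, where C3 and C7 each hold one double bond, pointing to the methylene carbon and the end nitrogen.

Both barriers count from the minimum at the reactant end of the path, at B3LYP-D3(BJ)/def2-SVP in the gas phase, with geometries and harmonic frequencies of that level; in this class one molecule passes through the saddle point. The zero-point energy is the vibrational energy left at absolute zero; the saddle point's share less the starting point's is added to the electronic barrier. For this step the calculation gives 35.7 kcal/mol in electronic energy and 35.1 kcal/mol with zero-point energy: its correction is -0.6 kcal/mol. In the 190 steps counted for this class the median correction is -0.9 kcal/mol, four in five from -1.7 kcal/mol to -0.4 kcal/mol; this step's correction lies inside that range. With only the electronic barrier of a further step in hand: take off 0.9 kcal/mol, keep 0.8 kcal/mol as margin; at least four of five counted steps lay inside. The rule's answer for this step is 34.8 kcal/mol, the calculated barrier 35.1 kcal/mol; they part by 0.3 kcal/mol: inside the margin.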